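Can everything that has to change here happen in one stage, and at what price? The reaction as drawn is `C1CC1[NH2+:4][BH3-:5].COC(=O)C[N:8]=[CH2:1]>>C1CC1[NH:4][BH2:5].COC(=O)C[NH:8][CH3:1]`.

The step drawn here, read from left to right, is a transfer of two hydrogens from an amine borane to an imine. Partner A is `[BH3-:5][NH2+:4]C1CC1`, which bears N4, H5, H4 and B5, and partner B is `[CH2:1]=[N:8]CC(=O)OC`, which bears C1 and N8. Partner A carries a three-membered carbon ring. In the same molecule, the ring is attached to N4, which also holds H4 and is joined to B5, and H5 sits on B5. In partner B, C1 is a methylene end with a double bond to N8, and N8 leads through a methylene group to the ester group. Reading across the arrow, two bonds form, H4-N8 and H5-C1, and two break, H4-N4 and B5-H5. H4 has to leave N4 and reach N8, while H5 has to leave B5 and reach C1. C1-N8 drops to a single bond.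

Do these four bonds change in one stage, or does an intermediate lie between them? The path has a single stage. What does the saddle point look like? The optimised structure has 1.44 Å for H4-N8 and 1.42 Å for H5-C1 and 1.18 Å for H4-N4 and 1.39 Å for B5-H5 at the transition state. For the two bonds that break, the reactant end of the path has an H4-N4 distance of 1.04 Å at the reactant end of the path and a B5-H5 distance of 1.23 Å.

How far has each hydrogen travelled? Here, bond orders are Wiberg bond orders in the IAO basis and charges are IAO charges, at B3LYP-D3(BJ)/def2-SVP. Start with H4: H4-N8 has made 31% of its change in bond order at the transition state, and H4-N4 has made 31% of its change in bond order. Along the path H4-N8 and H4-N4 change together. Now H5: B5-H5 has made 47% of its change in bond order at the transition state, and H5-C1 has made 44% of its change in bond order. At the transition state, B5-H5 is further along than H4-N4. Where does that place the saddle point between the two ends? On average the four forming and breaking bonds stand at 38% of their change in bond order at the transition state, and the saddle point is early. The double bond of partner B is still partly there, with C1-N8 with a bond order of 1.41 at the transition state.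

Which partner hands over electrons? Partner A has given up 0.19 e of charge at the transition state, and partner B has taken up 0.19 e of charge at the transition state. At N8, the calculation has a charge of -0.24 e on N8 at the reactant end of the path and a charge of -0.40 e on N8 at the transition state. Turning to the frontier orbitals, the gap from the HOMO of partner B to the LUMO of partner A at B3LYP-D3(BJ)/def2-SVP, 7.8 eV, is larger than the gap from the HOMO of partner A to the LUMO of partner B at B3LYP-D3(BJ)/def2-SVP, 6.6 eV.

That leaves the price, and the place where the step ends. Unless something else is named, barriers are counted from the complex of the two partners and given in free energy (low modes after Grimme, 1 M), in the gas phase, at ωB97M-V/def2-TZVP//B3LYP-D3(BJ)/def2-SVP. The step has a barrier that comes to 19.5 kcal/mol above the complex of the two partners, in free energy (low modes after Grimme, 1 M) at ωB97M-V/def2-TZVP//B3LYP-D3(BJ)/def2-SVP in the gas phase. At the far end of the path comes a -26.7 kcal/mol reaction energy between the minima at the two ends of the path, in free energy (low modes after Grimme, 1 M) at ωB97M-V/def2-TZVP//B3LYP-D3(BJ)/def2-SVP in the gas phase.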